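`Clc1ccccc1C1([S@@H+:6][SiH2-:4])CC1>>Clc1ccccc1C1([S:6][SiH3:4])CC1`

`CC(C)(C)C1([S@@H+:6][SiH2-:4])CC1>>CC(C)(C)C1([S:6][SiH3:4])CC1`

The pair shown is made of two reactions of a single class: each time, from left to right as drawn, a shift of a hydrogen from sulfur to silicon in the Lewis adduct of a silylene with a single thiol molecule, the second half of the insertion into the S-H bond, computed in the gas phase.

One group separates the two structures: the 2-chlorophenyl member has a 2-chlorophenyl group where the tert-butyl member has a tert-butyl group. On the left-hand side of each reaction stands a single molecule with two formal charges, positive on S6 and negative on Si4. S6 has three bonds there: to Si4, to H6 and to a cyclopropane carbon. Si4 has three bonds as well: to S6 and to two hydrogens. The right-hand side of each reaction is again a single molecule, and it has no formal charges. S6 has two bonds on this side, and Si4 has four, one of them to the former H6. In both members the right-hand side has the Si4-H6 bond, absent on the left-hand side, and the S6-H6 bond is gone. Each structure holds a ring of three carbons. The changed group stands on one carbon of that ring, on both sides of each reaction. This ring carbon is bonded to S6, and it lies between the group and S6.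

Reaction energies are ranked with their signs, the more negative being the lower, and not ranked at 1.0 kcal/mol or less apart; the structures of reactants and products were optimised once, at B3LYP-D3(BJ)/def2-SVP, and both levels use them; only the level changes; the reaction energies stay electronic and in the gas phase; one definition serves both members: right-hand side less left-hand side, taken between the reactant and the product, each at its lowest located minimum.

At B3LYP/def2-SVP, -43.8 kcal/mol is computed as the reaction energy of the 2-chlorophenyl member, -42.4 kcal/mol as that of the tert-butyl member; the two differ by 1.4 kcal/mol, with the 2-chlorophenyl member the lower.

For the reaction energy at B3LYP-D3(BJ)/def2-SVP the calculation returns -42.3 kcal/mol for the 2-chlorophenyl member and -42.0 kcal/mol for the tert-butyl member; neither is named as the lower, since 0.3 kcal/mol is too close to call.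

The tert-butyl member's reaction energy less the 2-chlorophenyl member's equals the energy of an exchange on paper, in which the tert-butyl member's reaction runs forwards and the 2-chlorophenyl member's backwards.

The 2-chlorophenyl member's reaction energy shifts by +1.5 kcal/mol between B3LYP/def2-SVP and B3LYP-D3(BJ)/def2-SVP; the tert-butyl member's shifts by +0.4 kcal/mol: the difference goes from +1.4 kcal/mol to +0.3 kcal/mol, a change of 1.1 kcal/mol.

The count for this class covers 123 pairs built from 117 reactions: signs aside, the median is 0.8 kcal/mol for a reaction energy's shift and 1.1 kcal/mol for a difference's change, and 2.2 kcal/mol bounds the change in eight pairs out of ten; a lower member can be named at B3LYP/def2-SVP in 53 pairs: at B3LYP-D3(BJ)/def2-SVP the same member is lower in 26, the other in 5, and the call is too close in 22; this pair was itself counted for the class.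

On a further pair from this class, the difference at B3LYP-D3(BJ)/def2-SVP can be put equal to the one at B3LYP/def2-SVP, a rule that is off by 2.2 kcal/mol or less eight times out of ten; the ranking is kept in 26 of 53 ranked pairs; here the difference is no steadier than a single reaction energy, whose median shift is 0.8 kcal/mol against 1.1 kcal/mol; the counts compare one setting with the other and give no verdict on either level.

This pair: a change of 1.1 kcal/mol in the difference, within the 2.2 kcal/mol that covers eight pairs in ten; and a ranking is possible at B3LYP/def2-SVP (the 2-chlorophenyl member lower) but not at B3LYP-D3(BJ)/def2-SVP.

How often such an estimate holds was counted on some computed cases of the class; for further cases it may hold less often.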